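How high is the barrier of `O=[C:3]1[CH:7]=[C:2](Br)[C@@H:6]1F>>O=[C:3]=[CH:7]/[C:2](Br)=[CH:6]/F`, and how far does that number differ from one level of theory to another?

Begin with the bonds. C3-C6 breaks, and the four-membered ring opens there. C3-C7 rises to a double bond, C2-C6 rises to a double bond, and C7-C2 drops to a single bond. The oxygen stays on C3, the bromine on C2 and the fluorine on C6. The step drawn here, read from left to right, is an electrocyclic ring opening of a cyclobutenone to a vinylketene.

The saddle point and the minima on both sides were optimised at B3LYP-D3(BJ)/def2-SVP, and every other level below is a single point on those geometries. That leaves three questions. How high does the saddle point stand above the reactant? What energy separates the two sides? What do these two numbers come to at each of the other levels?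

Energies are given in electronic energy at B3LYP-D3(BJ)/def2-SVP in the gas phase, unless something else is named, and a barrier is counted from the reactant at its lowest located minimum. The calculation gives the step a barrier in electronic energy above the reactant at its lowest located minimum at B3LYP-D3(BJ)/def2-SVP in the gas phase that comes to 20.4 kcal/mol. The opening of the ring comes with a -4.1 kcal/mol reaction energy in electronic energy between the separate, relaxed molecules of the two sides at B3LYP-D3(BJ)/def2-SVP in the gas phase.

Now keep the functional and change the basis set. Here the step has a barrier in electronic energy above the reactant at its lowest located minimum at B3LYP-D3(BJ)/6-31G(d)//B3LYP-D3(BJ)/def2-SVP in the gas phase that comes to 20.6 kcal/mol. The ring opening now comes with a -2.2 kcal/mol reaction energy in electronic energy between the separate, relaxed molecules of the two sides at B3LYP-D3(BJ)/6-31G(d)//B3LYP-D3(BJ)/def2-SVP in the gas phase. Going from B3LYP-D3(BJ)/def2-SVP to B3LYP-D3(BJ)/6-31G(d)//B3LYP-D3(BJ)/def2-SVP, in electronic energy in the gas phase, moves the barrier, counted from the reactant at its lowest located minimum, by 0.2 kcal/mol, which counts as about the same.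

A second functional comes next, on the basis set of the optimisation. For the same saddle point we now have a barrier in electronic energy above the reactant at its lowest located minimum at PBE0-D3(BJ)/def2-SVP//B3LYP-D3(BJ)/def2-SVP in the gas phase that comes to 23.1 kcal/mol. The two sides are separated by a 0.2 kcal/mol reaction energy in electronic energy between the separate, relaxed molecules of the two sides at PBE0-D3(BJ)/def2-SVP//B3LYP-D3(BJ)/def2-SVP in the gas phase. Going from B3LYP-D3(BJ)/def2-SVP to PBE0-D3(BJ)/def2-SVP//B3LYP-D3(BJ)/def2-SVP, in electronic energy in the gas phase, raises the barrier, counted from the reactant at its lowest located minimum, by 2.7 kcal/mol.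

Keep that functional and change the basis set again. The step then has a barrier in electronic energy above the reactant at its lowest located minimum at PBE0-D3(BJ)/def2-TZVP//B3LYP-D3(BJ)/def2-SVP in the gas phase that comes to 22.4 kcal/mol. Its two sides are separated by a 0.4 kcal/mol reaction energy in electronic energy between the separate, relaxed molecules of the two sides at PBE0-D3(BJ)/def2-TZVP//B3LYP-D3(BJ)/def2-SVP in the gas phase. Going from B3LYP-D3(BJ)/def2-SVP to PBE0-D3(BJ)/def2-TZVP//B3LYP-D3(BJ)/def2-SVP, in electronic energy in the gas phase, raises the barrier, counted from the reactant at its lowest located minimum, by 2.1 kcal/mol.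

Two further functionals remain, both with the basis set just used. Take one of them to begin with. It assigns the step a barrier in electronic energy above the reactant at its lowest located minimum at M06-2X/def2-TZVP//B3LYP-D3(BJ)/def2-SVP in the gas phase that comes to 23.8 kcal/mol. The ring opening comes with a -3.0 kcal/mol reaction energy in electronic energy between the separate, relaxed molecules of the two sides at M06-2X/def2-TZVP//B3LYP-D3(BJ)/def2-SVP in the gas phase. Going from B3LYP-D3(BJ)/def2-SVP to M06-2X/def2-TZVP//B3LYP-D3(BJ)/def2-SVP, in electronic energy in the gas phase, raises the barrier, counted from the reactant at its lowest located minimum, by 3.4 kcal/mol.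

That leaves the other one. Its answer for the saddle point is a barrier in electronic energy above the reactant at its lowest located minimum at ωB97X-D/def2-TZVP//B3LYP-D3(BJ)/def2-SVP in the gas phase that comes to 24.7 kcal/mol. For the two sides it has a 0.0 kcal/mol reaction energy in electronic energy between the separate, relaxed molecules of the two sides at ωB97X-D/def2-TZVP//B3LYP-D3(BJ)/def2-SVP in the gas phase. Going from B3LYP-D3(BJ)/def2-SVP to ωB97X-D/def2-TZVP//B3LYP-D3(BJ)/def2-SVP, in electronic energy in the gas phase, raises the barrier, counted from the reactant at its lowest located minimum, by 4.3 kcal/mol.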